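Which groups sit on the reacting atoms as drawn in `C/[C:6](c1ccc([N+](=O)[O-])cc1)=[S+:8]\[O-:4].FC(F)(F)[C:3]#[CH:1]>>C[C@@:6]1(c2ccc([N+](=O)[O-])cc2)[S:8][O:4][CH:1]=[C:3]1C(F)(F)F`? C6 carries a methyl group and a phenyl ring with a nitro group opposite the point of attachment, and it is doubly bonded to S8. S8 is in turn bonded to O4; as drawn, S8 bears a positive formal charge and O4 a negative one. The other molecule is a three-carbon alkyne: C1 carries a hydrogen, C3 carries the trifluoromethyl group, and a triple bond joins the two.

Which atoms become bonded? The product drawing has C6 joined to C3, the carbon with the trifluoromethyl group, and O4 joined to C1, the carbon with the hydrogen. So C6-C3 forms and O4-C1 forms in the same step, each a new bond between the two molecules.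

What becomes of the bonds already there? C6-S8 drops to a single bond. C3-C1 is a triple bond in the alkyne and a double bond in the product. S8-O4 is drawn as a single bond on both sides. The formal charges on S8 and O4 are gone from the product drawing.

What does the product look like? Walking round the new skeleton gives a five-membered ring: C6, S8, O4, C1, C3, and back to C6. C6 now has four different neighbours, the methyl carbon, the aryl carbon, S8 and C3, so it is a stereocentre. The double bond of the ring joins C1 and C3, with the hydrogen on C1 and the trifluoromethyl group on C3.

And between the two ends of the step? At the saddle point the reacting atoms form a ring of five atoms.

Energies are electronic, at B3LYP-D3(BJ)/def2-SVP; the barrier is counted from the complex of the two partners; each number in a solvent rests on single points at the gas-phase geometries and is set against the gas phase; 0.5 kcal/mol or less counts as about the same.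

The calculation gives this step a barrier of 17.0 kcal/mol in the gas phase.

In the conductor-like model acetonitrile raises the barrier by 0.9 kcal/mol and toluene raises it by 0.5 kcal/mol: the second counts as about the same as in the gas phase.

In SMD acetonitrile raises the barrier by 0.5 kcal/mol and toluene raises it by 0.3 kcal/mol: both count as about the same as in the gas phase.

For each solvent the two continuum models, the conductor-like one and SMD, give barriers within 0.5 kcal/mol of each other.

By charge is meant the IAO charge.

The labelled atoms are C6 with its methyl and aryl groups, S8 and O4 of the one molecule, and C1 and C3 of the alkyne; at them C6-C3 and O4-C1 form, C6-S8 drops to a single bond, C3-C1 goes from a triple to a double bond, and S8-O4 stands single in both drawings.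

The labelled atoms bear 0.37 e less charge, whatever its sign, at the transition state than at the reactant end of the path.

Take 100 steps computed alike whose labelled atoms bear over 0.10 e less charge, signs aside, at the transition state: acetonitrile in the conductor-like model lowers the barrier in 31 of them, leaves it about the same in 36 and raises it in 33; this step is among the 33 with the higher barrier; in SMD acetonitrile leaves this step's barrier about the same. A basis as small as def2-SVP describes oxidised sulfur poorly. On the same geometries the more reliable ωB97M-V/def2-TZVP gives this step a gas-phase barrier of 24.2 kcal/mol.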